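We start with what the board shows. `CC(=O)[CH:5]=[N+:3]=[N-:1]` offers a chain of three reacting atoms: N1, N3 and C5. N1 stands at the end of the chain with the formal negative charge, and N3 in the middle carries the formal positive charge. C5 bears one hydrogen and the acetyl group. Across from it we draw `CC[C:4](C)=[CH2:9]`. Its double bond joins C9, a bare methylene end, to C4, which carries a methyl and an ethyl group.

Each molecule brings two reacting ends, so the ends can pair in two ways. In paths 3 and 4, C5 bonds to C4 and N1 bonds to C9. Path 3 ends in `CC[C@@:4]1(C)[CH2:9][N:1]=[N:3][C@@H:5]1C(C)=O` and path 4 in `CC[C@:4]1(C)[CH2:9][N:1]=[N:3][C@@H:5]1C(C)=O`. In paths 1 and 2, C5 bonds to C9 and N1 bonds to C4. Path 1 ends in `CC[C@:4]1(C)[CH2:9][C@H:5](C(C)=O)[N:3]=[N:1]1` and path 2 in `CC[C@@:4]1(C)[CH2:9][C@H:5](C(C)=O)[N:3]=[N:1]1`. On every path the new ring has five atoms, and both C4-C9 and C5-N3 drop to a single bond. Within each pair the same bonds form, and the products differ in the configuration at C4.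

What order of barriers would we reach from the structures alone? The forecaster reasoned, mistakenly, that the acetyl group would make C5 the electrophilic end of the dipole; in a diazo compound the carbon is the nucleophilic end. It reasoned that C5 would seek the open methylene end C9 and avoid the doubly substituted C4. The forecaster expected that paths 1 and 2 would have lower barriers than paths 3 and 4. The forecaster reasoned that an acetyl group cis to the ethyl would cost more than one cis to the methyl. It judged that path 2 would place the acetyl cis to the methyl and path 1 would place it cis to the ethyl. It judged that path 3 would place the acetyl cis to the methyl and that path 4 would have the highest barrier of all.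

Unless something else is named, an energy here is an electronic energy at ωB97M-V/def2-TZVP on geometries from B3LYP-D3(BJ)/def2-SVP in the gas phase, and a barrier is counted from the separated molecules. As for the order of the four barriers, the blind forecast that the barriers would rise in the order path 2, path 1, path 3 and path 4 holds as far as the calculation tells them apart: in rising order of the barrier in electronic energy above the separated molecules at ωB97M-V/def2-TZVP//B3LYP-D3(BJ)/def2-SVP in the gas phase: path 1, 20.1 kcal/mol, and path 2, 20.1 kcal/mol, about the same; path 3, 21.9 kcal/mol, and path 4, 22.0 kcal/mol, about the same.

Now we walk each path up to its saddle point. In all four transition states the carbonyl of the acetyl group is s-trans to the reacting C5-N3 double bond, and in each the reacting atoms form a ring of five atoms. Bond orders are Wiberg bond orders in the IAO basis, at B3LYP-D3(BJ)/def2-SVP.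

On path 3, where C5 meets C4, the saddle point shows 2.28 Å for C5-C4 and 2.13 Å for N1-C9 at the transition state of path 3. C5-C4 stands at 36% of its change in bond order, and N1-C9 stands at 39% of its change in bond order. At the transition state of path 3, N1-C9 and C5-C4 are about equally far along.

Path 4 pairs the same atoms, and its saddle point shows 2.28 Å for C5-C4 and 2.12 Å for N1-C9 at the transition state of path 4. C5-C4 stands at 36% of its change in bond order, and N1-C9 stands at 39% of its change in bond order. At the transition state of path 4, N1-C9 and C5-C4 are about equally far along.

We turn to the other pairing, where C5 meets C9. Path 1 shows 2.23 Å for C5-C9 and 2.22 Å for N1-C4 at the transition state of path 1. C5-C9 stands at 36% of its change in bond order, and N1-C4 stands at 33% of its change in bond order. C5-C9 and N1-C4 are about equally far along at the transition state of path 1.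

Path 2 pairs the same atoms, with 2.23 Å for C5-C9 and 2.22 Å for N1-C4 at the transition state of path 2. C5-C9 stands at 36% of its change in bond order, and N1-C4 stands at 33% of its change in bond order. At the transition state of path 2, C5-C9 and N1-C4 are about equally far along.

Where do these saddle points stand along the way from reactants to products? The transition state is early in all four paths.

Now we go back to the energies, one comparison at a time. The calculation also gives a second set of barriers on these same structures. Path 3 has a 17.3 kcal/mol barrier in electronic energy above the separated molecules at B3LYP-D3(BJ)/def2-SVP in the gas phase on path 3. Path 4 has a 17.5 kcal/mol barrier in electronic energy above the separated molecules at B3LYP-D3(BJ)/def2-SVP in the gas phase on path 4. Path 1 has a 16.0 kcal/mol barrier in electronic energy above the separated molecules at B3LYP-D3(BJ)/def2-SVP in the gas phase on path 1. Path 2 has a 16.1 kcal/mol barrier in electronic energy above the separated molecules at B3LYP-D3(BJ)/def2-SVP in the gas phase on path 2.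

We return to the main barriers and keep the two pairings apart on the board. Within the pairing of C5 with C9, the barrier in electronic energy above the separated molecules at ωB97M-V/def2-TZVP//B3LYP-D3(BJ)/def2-SVP in the gas phase of path 1 and that of path 2 lie 0.0 kcal/mol apart, which counts as about the same. Path 1 and path 2 lie too close to name a winner. Across the fork, the barrier in electronic energy above the separated molecules at ωB97M-V/def2-TZVP//B3LYP-D3(BJ)/def2-SVP in the gas phase of path 1 lies 1.8 kcal/mol below that of path 3. On the same footing, the barrier in electronic energy above the separated molecules at ωB97M-V/def2-TZVP//B3LYP-D3(BJ)/def2-SVP in the gas phase of path 1 lies 1.9 kcal/mol below that of path 4. The four paths span a range of 1.9 kcal/mol between the lowest and the highest value of the barrier in electronic energy above the separated molecules at ωB97M-V/def2-TZVP//B3LYP-D3(BJ)/def2-SVP in the gas phase in the series.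

Now we look at the product side of each path. For the four rings, in rising order of the reaction energy in electronic energy between the separate, relaxed molecules of the two sides at ωB97M-V/def2-TZVP//B3LYP-D3(BJ)/def2-SVP in the gas phase: path 1, -34.8 kcal/mol, and path 2, -34.5 kcal/mol, about the same; path 4, -30.4 kcal/mol, and path 3, -30.0 kcal/mol, about the same. Does the reaction energy go along with the barrier here?

Among the four paths, in every pair that differs in both, the lower barrier in electronic energy above the separated molecules at ωB97M-V/def2-TZVP//B3LYP-D3(BJ)/def2-SVP in the gas phase goes with the lower reaction energy between the separate, relaxed molecules of the two sides.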